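`C/[CH:4]=[CH:2]/[CH2:8][O:5]/[CH:7]=[CH:3]\Cc1ccccc1`

A methyl group sits on C4 of the ether `C/[CH:4]=[CH:2]/[CH2:8][O:5]/[CH:7]=[CH:3]\Cc1ccccc1`, and a benzyl group sits on C3. C4 is joined by its double bond to C2, and C2 is bound to the methylene carbon C8. C8 carries the ether oxygen O5, O5 is bound to C7, and C7 is joined by its double bond to C3. The double bond at C4 is drawn trans and the one at C3 cis. The six atoms C4, C2, C8, O5, C7 and C3 thus make an open chain with a substituent at each end.

What must happen can be read from the drawing. The reaction as drawn is `C/[CH:4]=[CH:2]/[CH2:8][O:5]/[CH:7]=[CH:3]\Cc1ccccc1>>C[C@H:4]([CH:2]=[CH2:8])[C@H:3](Cc1ccccc1)[CH:7]=[O:5]`. The new bond C3-C4 forms and O5-C8 breaks. C7-O5 rises to a double bond, C8-C2 gains double-bond character, and C3-C7 and C2-C4 each drop to a single bond. An aldehyde results, with the benzyl group on C3 and the methyl group on the neighbouring carbon C4.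

Both rival paths make and break these same bonds, and on each the reacting atoms form a ring of six atoms at the transition state. The paths go by the shape of that ring, boat and chair. They end in `[CH2:8]=[CH:2][C@@H:4](C)[C@@H:3]([CH:7]=[O:5])Cc1ccccc1` on the boat path and `[CH2:8]=[CH:2][C@H:4](C)[C@@H:3]([CH:7]=[O:5])Cc1ccccc1` on the chair path, drawn with opposite configuration at C4.

Which shape should the ring take? The forecaster reasoned that nothing in this open-chain ether would force the boat. It argued that the groups on C3 and C4 would be pushed toward eclipsing each other in the boat. The forecaster thought that the chair would keep the methyl and benzyl groups apart. It reasoned that the benzyl group would enlarge the gap between the paths. The forecaster expected that the chair path would have the lower barrier, and it guessed a definite size for the gap. Unless something else is named, barriers are counted from the reactant at its lowest located minimum and given in electronic energy, in the gas phase, at ωB97M-V/def2-TZVP//B3LYP-D3(BJ)/def2-SVP. As for the two barriers, the blind forecast that the chair path would have the lower barrier holds: the barrier in electronic energy above the reactant at its lowest located minimum at ωB97M-V/def2-TZVP//B3LYP-D3(BJ)/def2-SVP in the gas phase on the boat path, 36.1 kcal/mol, is higher than that on the chair path, 31.3 kcal/mol. The blind forecast of 5.0 kcal/mol for the gap by which the chair path would lie below the other, both barriers taken in electronic energy above the reactant at its lowest located minimum at ωB97M-V/def2-TZVP//B3LYP-D3(BJ)/def2-SVP in the gas phase, came out 0.2 kcal/mol too large, which counts as a hit.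

What do the two transition states share? For the terms used next, bond orders are Wiberg bond orders in the IAO basis and charges are IAO charges, at B3LYP-D3(BJ)/def2-SVP. The two paths are about the same in the charge on C3, the charge on O5, the charge on C8 and the charge on C4, all at the transition state. As to the position on the path, the transition state is central in both paths. For the overall change, the reaction energy in electronic energy between the reactant and the product, each at its lowest located minimum at ωB97M-V/def2-TZVP//B3LYP-D3(BJ)/def2-SVP in the gas phase on the boat path, -15.7 kcal/mol, and that on the chair path, -15.8 kcal/mol, are about the same.

Where, then, do the two rings differ? The boat path shows lengths of 2.52 Å for C3-C4 and 2.06 Å for O5-C8 at the boat transition state. O5-C8 is further along than C3-C4 at the boat transition state. Turning to the chair path, the calculation has lengths of 2.43 Å for C3-C4 and 1.99 Å for O5-C8 at the chair transition state. O5-C8 is further along than C3-C4 at the chair transition state.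

Now the two paths side by side. In the calculation, the barrier in electronic energy above the reactant at its lowest located minimum at ωB97M-V/def2-TZVP//B3LYP-D3(BJ)/def2-SVP in the gas phase of the chair path lies 4.8 kcal/mol below that of the boat path, and the chair path is favoured over the boat path, of the paths computed.

Does the C3-C4 distance at the transition state go along with the barrier here?

In this pair the lower barrier in electronic energy above the reactant at its lowest located minimum at ωB97M-V/def2-TZVP//B3LYP-D3(BJ)/def2-SVP in the gas phase goes with the shorter C3-C4 distance at the transition state.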